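The groups on the reacting atoms can be read directly from `C/[CH:1]=[N+:3](/C)[O-:4].CCC(=O)/[CH:5]=[CH:8]\C>>CCC(=O)[C@@H:5]1[O:4][N:3](C)[C@H:1](C)[C@@H:8]1C`. C1 carries a methyl group and a hydrogen and is double-bonded to N3, which bears a second methyl group and a formal positive charge. O4, bonded to N3, holds the formal negative charge. In the other molecule, C5 carries the propanoyl group and C8 a methyl group, and these two carbons share a cis double bond. The new bonds C1-C8 and O4-C5 close a five-membered ring of C1, N3, O4, C5 and C8. In the product, C1-N3 and C8-C5 each drop to a single bond. The step drawn here, read from left to right, is a 1,3-dipolar cycloaddition of a nitrone to an alkene. The saddle point taken up here has the exo shape, with the propanoyl carbonyl group s-cis to the reacting C5-C8 double bond.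

The forecaster reasoned that the propanoyl group on C5 should make the alkene a good partner for the nitrone. The forecaster argued that the cis methyl group on C8 should raise the energy of the starting alkene and lower both the barrier and the reaction energy. The forecaster reasoned that the reaction should be downhill because two strong sigma bonds would replace weaker pi bonds. The forecaster thought that the new ring and the lost conjugation of the nitrone would give back part of that gain.

The next question is how high the saddle point lies. The level is ωB97M-V/def2-TZVP//B3LYP-D3(BJ)/def2-SVP in the gas phase, the energies are given in electronic energy and a barrier is counted from the separated molecules, unless something else is named. For this saddle point the calculation places a barrier of 13.5 kcal/mol at ωB97M-V/def2-TZVP//B3LYP-D3(BJ)/def2-SVP in the gas phase, in electronic energy, above the separated molecules. The blind forecast of 16.0 kcal/mol for the barrier in electronic energy above the separated molecules at ωB97M-V/def2-TZVP//B3LYP-D3(BJ)/def2-SVP in the gas phase turned out 2.5 kcal/mol too high.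

Zero-point vibration is the first correction, and with it the climb comes to a barrier of 15.6 kcal/mol at ωB97M-V/def2-TZVP//B3LYP-D3(BJ)/def2-SVP in the gas phase, in electronic energy with zero-point energy, above the separated molecules. Thermal terms come next, and the enthalpy scale carries a barrier of 14.7 kcal/mol at ωB97M-V/def2-TZVP//B3LYP-D3(BJ)/def2-SVP in the gas phase, in enthalpy, above the separated molecules. Free energy is the next kind, and there the saddle point stands at a barrier of 29.6 kcal/mol at ωB97M-V/def2-TZVP//B3LYP-D3(BJ)/def2-SVP in the gas phase, in free energy (harmonic, 1 atm), above the separated molecules. Going from electronic energy to free energy (harmonic, 1 atm) at B3LYP-D3(BJ)/def2-SVP in the gas phase raises the barrier, counted from the separated molecules, by 16.1 kcal/mol. The treatment of the low modes is a further choice, and the calculation then arrives at a barrier of 29.8 kcal/mol at ωB97M-V/def2-TZVP//B3LYP-D3(BJ)/def2-SVP in the gas phase, in free energy (low modes after Grimme, 1 atm), above the separated molecules. The standard state names the concentration to which a free energy refers: for dissolved molecules, the reference is a fixed molar concentration and for a gas a fixed pressure. The molar reference yields a barrier of 27.8 kcal/mol at ωB97M-V/def2-TZVP//B3LYP-D3(BJ)/def2-SVP in the gas phase, in free energy (harmonic, 1 M), above the separated molecules. Its counterpart for the low modes is a barrier of 27.9 kcal/mol at ωB97M-V/def2-TZVP//B3LYP-D3(BJ)/def2-SVP in the gas phase, in free energy (low modes after Grimme, 1 M), above the separated molecules.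

The level of theory is the remaining choice. With the saddle point and the minima on both sides kept as optimised at B3LYP-D3(BJ)/def2-SVP, the barrier in electronic energy above the separated molecules in the gas phase comes to 7.0 kcal/mol at B3LYP-D3(BJ)/def2-SVP, 11.9 kcal/mol at M06-2X/6-311+G(d,p), 8.7 kcal/mol at M06-2X/6-31G(d), 14.4 kcal/mol at M06-2X/def2-TZVP and 13.5 kcal/mol at ωB97M-V/def2-TZVP. Three shifts complete the comparison. First, with B3LYP-D3(BJ)/def2-SVP as the reference, M06-2X/6-31G(d)//B3LYP-D3(BJ)/def2-SVP gives a barrier, counted from the separated molecules, that is 1.7 kcal/mol higher, in electronic energy in the gas phase. Next, with B3LYP-D3(BJ)/def2-SVP as the reference, M06-2X/6-311+G(d,p)//B3LYP-D3(BJ)/def2-SVP gives a barrier, counted from the separated molecules, that is 4.9 kcal/mol higher, in electronic energy in the gas phase. Finally, with B3LYP-D3(BJ)/def2-SVP as the reference, M06-2X/def2-TZVP//B3LYP-D3(BJ)/def2-SVP gives a barrier, counted from the separated molecules, that is 7.4 kcal/mol higher, in electronic energy in the gas phase.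

The step ends in the ring. The calculation finds a -31.6 kcal/mol reaction energy at ωB97M-V/def2-TZVP//B3LYP-D3(BJ)/def2-SVP in the gas phase, in electronic energy, between the separate, relaxed molecules of the two sides. The step has a -17.4 kcal/mol reaction energy at ωB97M-V/def2-TZVP//B3LYP-D3(BJ)/def2-SVP in the gas phase, in electronic energy, between the minima at the two ends of the path. The path also shows a -10.8 kcal/mol reaction energy at B3LYP-D3(BJ)/def2-SVP in the gas phase, in electronic energy, between the minima at the two ends of the path. The blind forecast of -30.0 kcal/mol for the reaction energy in electronic energy between the separate, relaxed molecules of the two sides at ωB97M-V/def2-TZVP//B3LYP-D3(BJ)/def2-SVP in the gas phase turned out 1.6 kcal/mol too high, which counts as a hit.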